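We put the step on the board: `C[Si](C)(C)[C@@H:4]1[C:3](=O)[CH:2]=[C:6]1c1ccccn1>>C[Si](C)(C)/[CH:4]=[C:6](/c1ccccn1)[CH:2]=[C:3]=O`.

The forecaster pictured the two ring carbons C4 and C3 twisting open. Let us read the drawing slowly and follow that thought. The reactant holds a four-membered ring with a carbonyl group in it and one carbon-carbon double bond. In the labels, C3 carries the oxygen, C2 carries a hydrogen and is double-bonded to C6, C6 carries the pyridyl ring, and C4 carries the trimethylsilyl group and a hydrogen. C4 is also joined to C3 and to C6, which closes the ring. On the right-hand side of the arrow the ring is gone: the chain runs from C4 through C6 and C2 to C3, and C3 still holds its oxygen. C3-C4 breaks. C3-C2 rises to a double bond, C6-C4 rises to a double bond, and C2-C6 drops to a single bond. We have one bond that breaks and no bond that forms. 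

The step drawn here, read from left to right, is an electrocyclic ring opening of a cyclobutenone to a vinylketene.

How high should the climb be, and what should the saddle point look like? The forecaster reasoned that the trimethylsilyl group on C4 should be a good donor through its silicon-carbon bond. It reasoned that this group should rotate toward the ketene side during the opening, and it argued that this rotation should lower the barrier. The forecaster thought the pyridyl ring on C6 should conjugate with the developing diene and ease the opening too. It expected both effects to put the barrier somewhat below that of the parent ring. The forecaster expected C3-C4 to be stretched past a single bond and still unbroken at the saddle point. The forecaster judged that the twist would be only partly complete there, and it pictured the transition state roughly midway between ring and open chain.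

Now we turn to the calculation. The saddle point shows a single imaginary frequency of 469i cm-1. Before we write any energy on the board, we fix the convention: barriers are counted from the reactant at its lowest located minimum; unless something else is named they are given in electronic energy, in the gas phase, at ωB97M-V/def2-TZVP//B3LYP-D3(BJ)/def2-SVP. The climb from the ring to that saddle point appears as a barrier in electronic energy above the reactant at its lowest located minimum at ωB97M-V/def2-TZVP//B3LYP-D3(BJ)/def2-SVP in the gas phase that comes to 25.0 kcal/mol. The blind forecast of 25.0 kcal/mol for the barrier in electronic energy above the reactant at its lowest located minimum at ωB97M-V/def2-TZVP//B3LYP-D3(BJ)/def2-SVP in the gas phase is exactly the calculated value and counts as a hit. Past the saddle point, at the open chain, we write down a 3.9 kcal/mol reaction energy in electronic energy between the separate, relaxed molecules of the two sides at ωB97M-V/def2-TZVP//B3LYP-D3(BJ)/def2-SVP in the gas phase.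

Next we look at the breaking link itself. The ring starts with C3-C4 measuring 1.57 Å at the reactant end of the path, and the saddle point has C3-C4 measuring 2.15 Å at the transition state. As for that distance, the forecast of 2.10 Å for C3-C4 is 0.05 Å shorter than the calculated value and counts as a hit.

To read the electrons we need one more convention: the charges are IAO charges and the bond orders are of Wiberg's kind, in the IAO basis, at B3LYP-D3(BJ)/def2-SVP. At the carbonyl carbon we write C3 with a charge of 0.38 e at the reactant end of the path and C3 with a charge of 0.40 e at the transition state. At the silyl-bearing carbon we write C4 with a charge of -0.43 e at the reactant end of the path and C4 with a charge of -0.49 e at the transition state.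

Now the bonds at the saddle point. Across the breaking link we find a C3-C4 bond order of 0.41. Along the carbon frame we find a C3-C2 bond order of 1.36, a C6-C4 bond order of 1.33 and a C2-C6 bond order of 1.33. Set against the two ends of the path, C3-C4 has made 59% of its change in bond order. Along the path the bonds change in one stage. The blind forecast that the transition state would be central holds: this is a central transition state.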